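Start with the structures as drawn: `C[C:9](=[S:2])[O:3][c:4]1ccccc1[N+](=O)[O-]>>C[C:9]([S:2][c:4]1ccccc1[N+](=O)[O-])=[O:3]`. C9 carries a methyl group, a double bond to S2 and a single bond to O3. O3 links C9 to C4, a carbon of the benzene ring, and the ring carbon next to C4 bears the nitro group. S2 has no bond to the ring in the reactant.

The step drawn here, read from left to right, is a 1,3 shift of an aryl group from oxygen to sulfur in O-aryl thiono compounds.

What has to change? C4-S2 forms and C4-O3 breaks, and C4 is the atom that changes partners. Around C9, O3-C9 rises to a double bond and C9-S2 drops to a single bond. The drawing settles nothing more. What has to be known next is the shape of the path: does it run through one stage, or through several?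

Along the path the bonds change in one stage. Is the structure at the top a true saddle point? The optimised structure has a single imaginary frequency of 579i cm-1. Which motion carries the atoms across it? C4-O3 makes up 79% of the stretching of the two forming and breaking bonds in the imaginary mode, and C4-S2 makes up 21% of the stretching of the two forming and breaking bonds in the imaginary mode.

How far apart are the reacting atoms there? The transition state shows lengths of 2.15 Å for C4-S2 and 1.76 Å for C4-O3 at the transition state. These distances need a yardstick, and the ends of the path supply it: a C4-O3 distance of 1.37 Å at the reactant end of the path and a C4-S2 distance of 1.78 Å at the product end of the path.

Distances give one measure, and a second is needed. Charges are IAO charges and bond orders are Wiberg bond orders in the IAO basis, at B3LYP-D3(BJ)/def2-SVP. The transition state has a bond order of 0.63 for C4-S2 at the transition state and a bond order of 0.51 for C4-O3. How far has each bond come? C4-S2 has made 62% of its change in bond order, and C4-O3 has made 48% of its change in bond order. Where, then, does this structure lie between reactant and product? On average the two forming and breaking bonds stand at 55% of their change in bond order, and the saddle point is central.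

What of the two bonds around C9, which the drawing also changes? At the saddle the calculation finds a bond order of 1.45 for O3-C9 at the transition state and a bond order of 1.37 for C9-S2.

One question concerns the electrons: does sulfur give up electron density as it reaches the ring, and does the ring carbon take it up? The reactant presents S2 with a charge of -0.13 e at the reactant end of the path, and the transition state presents S2 with a charge of 0.08 e at the transition state. For the ring carbon, the reactant presents C4 with a charge of 0.21 e at the reactant end of the path, and the transition state presents C4 with a charge of 0.15 e at the transition state.

Only now comes the cost. Here the level is ωB97M-V/def2-TZVP//B3LYP-D3(BJ)/def2-SVP in the gas phase, energies are told in free energy (harmonic, 1 M) and a barrier is measured from the minimum at the reactant end of the path, save where something else is named. How high is the climb? The calculation gives a barrier of 36.7 kcal/mol at ωB97M-V/def2-TZVP//B3LYP-D3(BJ)/def2-SVP in the gas phase, in free energy (harmonic, 1 M), above the minimum at the reactant end of the path. Where does the step end? Its computed end comes with a reaction energy of -12.2 kcal/mol at ωB97M-V/def2-TZVP//B3LYP-D3(BJ)/def2-SVP in the gas phase, in free energy (harmonic, 1 M), between the minima at the two ends of the path.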